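The bonds to be made and broken are read off `Clc1ccccc1[C@@H:1]1[CH:6]=[CH:5][CH2:10][CH:11]=[CH:9]1>>Clc1ccccc1-[c:1]1[cH:6][cH:5][cH:10][cH:11][cH:9]1.[H][H]`: H1-H10 has to form, and H1-C1 and C10-H10 have to break. As drawn, from left to right, this step is a loss of dihydrogen from a cyclohexa-1,4-diene to an arene.

What does the reactant consist of? It is a six-membered carbon ring with two double bonds, C6-C5 and C11-C9, and with one substituent, a chlorophenyl group. The chlorine of that group stands on the ring carbon next to the point of attachment.

Where do the two departing hydrogens sit? H1 sits on C1, the ring carbon that also bears the chlorophenyl group. H10 sits on C10, a methylene carbon with a second hydrogen, which stays in place. C1 and C10 are not bonded to each other: each way round the ring between them passes through two further carbons, C6 and C5 on one side, C9 and C11 on the other.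

What happens to the ring bonds between them? C1-C6, C1-C9, C5-C10 and C10-C11 are drawn single in the reactant, and each gains double-bond character. C6-C5 and C11-C9 are drawn double in the reactant and become ring bonds of the arene. C5, C6, C9 and C11 each keep their one hydrogen. No bond of the chlorophenyl ring changes, and its chlorine stays in place.

What is new in the products? The six-membered ring of `Clc1ccccc1-[c:1]1[cH:6][cH:5][cH:10][cH:11][cH:9]1` is now a benzene ring, C1 bears the chlorophenyl group alone, and C10 bears one hydrogen. The second product is `[H][H]`.

The geometries come from B3LYP-D3(BJ)/def2-SVP; the barriers, electronic energies in the gas phase, count from the reactant at its lowest located minimum.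

Between B3LYP/def2-SVP and B3LYP-D3(BJ)/def2-SVP this step's barrier moves by -2.4 kcal/mol: from 48.3 kcal/mol to 45.9 kcal/mol. For that change the class's median is -2.3 kcal/mol over 73 steps computed alike; eight of ten lie between -2.5 kcal/mol and -1.8 kcal/mol; this step lies inside that span. In eight of ten or more of these steps the class's median, added to the barrier at B3LYP/def2-SVP, gave the barrier at B3LYP-D3(BJ)/def2-SVP to within 0.5 kcal/mol: on a next step of the class computed alike allow for that much. On this step itself 48.3 kcal/mol with the median added gives 46.0 kcal/mol, 0.1 kcal/mol from the 45.9 kcal/mol at B3LYP-D3(BJ)/def2-SVP: within that allowance.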